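Start with what is drawn. The reactant `C[CH:8]([C:2](N)=[O:7])[C:4](N)=O` has a central carbon, C8, that carries a methyl group, a hydrogen and two primary amide groups. One amide has the carbonyl carbon C2 and the oxygen O7; the carbonyl carbon of the other amide is C4. In the product `C/[CH:8]=[C:2](/N)[O:7][C:4](N)=O` the amide group built on C4 sits on O7, and C8 is joined to C2 by a double bond that still bears the amino group and the methyl group at its two ends. Reading one drawing against the other, C4-O7 forms and C8-C4 breaks. C8-C2 rises to a double bond and C2-O7 drops to a single bond. The reacting atoms C8, C2, O7 and C4 close a ring of four atoms at the transition state.

What would one make of this without a computer? The forecaster reasoned that a ring this small leaves the migrating carbon with poor overlap to both neighbours at once, so it expected a very high barrier. It thought that the nitrogen on C2 would push electron density toward O7, but it expected no rescue from that. On the sequence, the forecaster pictured the oxygen attacking the carbonyl carbon as in an ordinary carbonyl addition, so the new bond to oxygen should be made before the old bond to carbon has stretched. The forecaster inferred from this a path in two stages around a single transition state. The forecaster judged the product to be the less stable side, so the transition state should lie toward the product end.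

Now follow the path itself from the reactant end. Two conventions come before any number: bond orders are Wiberg bond orders in the IAO basis and charges are IAO charges, and unless something else is named, an energy here is an electronic energy at B3LYP-D3(BJ)/def2-SVP in the gas phase, and a barrier is counted from the minimum at the reactant end of the path. The thing to watch is the pair of distances from C4, one to O7 and one to C8. On the way up, 23% into the stretch of the path in which the bonds change, the electronic energy at B3LYP-D3(BJ)/def2-SVP in the gas phase stands at 42.9 kcal/mol above the minimum at the reactant end of the path; C4-O7 is 2.03 Å long (bond order 0.14), C8-C4 is 1.81 Å long (0.76).

Where is the top of the hill? For this rearrangement the calculation gives a barrier in electronic energy above the minimum at the reactant end of the path at B3LYP-D3(BJ)/def2-SVP in the gas phase that comes to 69.6 kcal/mol. A second functional on the same geometries yields a barrier in electronic energy above the minimum at the reactant end of the path at ωB97M-V/def2-TZVP//B3LYP-D3(BJ)/def2-SVP in the gas phase that comes to 70.5 kcal/mol. Regarding that height, the blind forecast of 58.0 kcal/mol for the barrier in electronic energy above the minimum at the reactant end of the path at B3LYP-D3(BJ)/def2-SVP in the gas phase came out 11.6 kcal/mol too low. As to where the summit sits, the blind forecast that the transition state would be late holds: judged by how far the bond changes have come, the transition state is late.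

Beyond the summit the same two distances are again what to look at, now close to the product end of the stretch. There, 97% into the stretch of the path in which the bonds change, the electronic energy at B3LYP-D3(BJ)/def2-SVP in the gas phase stands at 51.5 kcal/mol above the minimum at the reactant end of the path; C4-O7 is 1.44 Å long (bond order 0.86), C8-C4 is 2.50 Å long (0.03).

Two questions remain, both about how the two bond changes are spread over the path. Concerning the sequence, the blind forecast that C4-O7 would change before C8-C4 along the path stays open: the calculation does not settle it. The forecast that the path would run in two stages does not hold: the path runs in one stage.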